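The forecaster saw the structures, the list of bonds that change, the level of theory and the medium, and it saw no number from the calculation. The step as drawn is `O[C@@H:4]1[C:5](=[O:7])O[CH2:9]1>>O[C@@H:4]1[O:7][C@@:5]12O[CH2:9]2`.

What do the structures show? On the left stands a four-membered ring made of C4, C5, the ring oxygen and C9. C4 bears a hydroxyl group, and C5 is a carbonyl carbon with O7 as its carbonyl oxygen. On the right, C5 is the one atom shared by two three-membered rings: one holds C4, O7 and C5, and the other holds C5, the former ring oxygen and C9. Two bonds form, C9-C5 and C4-O7. C4-C9 breaks, and C5-O7 drops to a single bond.

What was there to go on before any calculation? The forecaster reasoned that the product would lie high above the reactant, since the carbonyl group would be destroyed and two small rings would replace one. It reasoned that the hydroxyl group on C4 would offer no help to the moving methylene. The forecaster concluded that the barrier should stand above that large energy gap. It judged that the transition state should lie late and should resemble the high product. It expected C4-C9 to be stretched beyond a normal carbon-carbon single bond at that point. It expected C9-C5 to be on its way to closure and to be the shorter of the two carbon-carbon contacts.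

How high does the step go? Barriers are counted from the minimum at the reactant end of the path; unless something else is named they are given in electronic energy, in the gas phase, at ωB97M-V/def2-TZVP//B3LYP-D3(BJ)/def2-SVP. The two ends of the path are separated by a 43.5 kcal/mol reaction energy in electronic energy between the minima at the two ends of the path at ωB97M-V/def2-TZVP//B3LYP-D3(BJ)/def2-SVP in the gas phase. The climb to the saddle point comes out as a barrier of 85.4 kcal/mol in electronic energy above the minimum at the reactant end of the path at ωB97M-V/def2-TZVP//B3LYP-D3(BJ)/def2-SVP in the gas phase. The blind forecast of 85.0 kcal/mol for the barrier in electronic energy above the minimum at the reactant end of the path at ωB97M-V/def2-TZVP//B3LYP-D3(BJ)/def2-SVP in the gas phase lies 0.4 kcal/mol under the calculated value and counts as a hit.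

How far apart are the two carbons of the old ring bond? The reactant has a C4-C9 distance of 1.55 Å at the reactant end of the path. The optimised saddle point shows a C4-C9 distance of 2.50 Å at the transition state, and the forecast of 2.25 Å for C4-C9 is 0.25 Å shorter than the calculated value.

What about the carbon pair on the other side of the ring? The same structure has a C9-C5 distance of 1.55 Å. The forecast of 1.90 Å for C9-C5 is 0.35 Å longer than the calculated value. The product has a C9-C5 distance of 1.45 Å at the product end of the path.

That leaves the contact between carbon and oxygen. The saddle point holds a C4-O7 distance of 2.28 Å at the transition state, set against a C4-O7 distance of 1.47 Å at the product end of the path.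

Which motion carries the atoms across the crest? The saddle point has a single imaginary frequency of 772i cm-1. Of the stretching of the three forming and breaking bonds in the imaginary mode, C9-C5 makes up 64%. Of the stretching of the three forming and breaking bonds in the imaginary mode, C4-O7 makes up 29%. Of the stretching of the three forming and breaking bonds in the imaginary mode, C4-C9 makes up 7%.

Which atoms change in charge on the way up? By bond order is meant the Wiberg bond order in the IAO basis, by charge the IAO charge, at B3LYP-D3(BJ)/def2-SVP. The calculation places -0.38 e on O7 at the reactant end of the path and -0.57 e on O7 at the transition state. For the atom that receives it, the values are 0.02 e on C4 at the reactant end of the path and 0.24 e on C4 at the transition state. The former carbonyl carbon has 0.51 e on C5 at the reactant end of the path and 0.39 e on C5 at the transition state.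

Where do the bonds stand at the crest? The saddle point carries C9-C5 with a bond order of 0.77, C4-O7 with a bond order of 0.27 and C4-C9 with a bond order of 0.07. Beside them stands C5-O7 with a bond order of 1.35. C4-C9 stands at 94% of its change in bond order; C9-C5 stands at 79% of its change in bond order; C4-O7 stands at 25% of its change in bond order. On average the three forming and breaking bonds stand at 66% of their change in bond order. The blind forecast that the transition state would be late holds: the saddle point is late.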